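`FC(F)(F)[C:4]1=[C:3](c2ccccc2)[C@@H:1]2CC[C@H:5]1[C:7]2=[O:6]`

Bonds to track: C1-C7 and C5-C7, in `FC(F)(F)[C:4]1=[C:3](c2ccccc2)[C@@H:1]2CC[C@H:5]1[C:7]2=[O:6]>>[O+:6]#[C-:7].FC(F)(F)[C:4]1=[CH:5]CC[CH:1]=[C:3]1c1ccccc1`. Starting material first. It is a ketone: C7 carries O6 by a double bond, has no hydrogen, and its only other neighbours are C1 and C5. C1 and C5 each carry one hydrogen and are drawn as stereocentres. They are linked to each other by two routes besides C7: one through two methylene carbons, the other through C3 and C4, which share a double bond. Groups next to the reacting bonds: C1 has C3 as a neighbour, and C3 bears the phenyl group; C5 has C4 as a neighbour, and C4 bears the trifluoromethyl group.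

Now the change. C1-C7 and C5-C7 both break, and C7 leaves with O6 as carbon monoxide, with C7-O6 drawn as a triple bond in that small molecule. No bond forms between atoms that were apart. The other product is a six-membered ring with two ring double bonds. In it, C1-C3 rises to a double bond, C4-C5 rises to a double bond, and C3-C4 drops to a single bond. C1 and C5 now each bear one hydrogen on a double-bond carbon, and neither is a stereocentre any more.

We have computed 53 reactions of this reaction's class ourselves and counted them into a card (a summary in numbers, counted over reactions of one class); as drawn, each of them is a cheletropic loss of carbon monoxide from a cyclic ketone to a diene; these reactions all start from a norborn-2-en-7-one with hydrogen or a methoxy, methoxycarbonyl, methyl, phenyl or trifluoromethyl group on a double-bond carbon of the ring; their size: 14 to 20 non-hydrogen atoms in all. Among the card's reactions the group on the other double-bond carbon changes. Energies are electronic energies at ωB97M-V/def2-TZVP//B3LYP-D3(BJ)/def2-SVP in the gas phase; a barrier counts from the minimum at the reactant end of the path. From 36.0 kcal/mol to 39.9 kcal/mol run the middle eight tenths of the card's barriers; the median of all is 37.9 kcal/mol. With each member left out in turn, the median of the others misses its barrier by 1.2 kcal/mol on the mean and comes within two kcal/mol for 81% of them. Left out in its turn, this reaction is given 37.9 kcal/mol. This reaction's own calculation finds a barrier of 38.2 kcal/mol. Against the card's middle eight tenths this barrier lies inside the span. Estimate and calculation lie 0.3 kcal/mol apart, the estimate too low; on the mean the card errs by 1.2 kcal/mol, so this miss is the smaller. Of the two breaking bonds the card counts, in each reaction, the shorter and the longer; at the saddle point, the shorter breaking bond (C1-C7 here): between 2.03 Å and 2.10 Å in eight of ten of the card's reactions, 2.07 Å by the card's estimate, 2.08 Å in the calculation; the longer breaking bond (C5-C7 here): between 2.11 Å and 2.23 Å in eight of ten of the card's reactions, 2.14 Å by the card's estimate, 2.12 Å in the calculation.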